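Start with what sits on the alkene `COC(=O)[C:5](NC(C)=O)=[CH2:8]`: C5 carries a methyl ester and an acetamido group, attached through its nitrogen, and C8 is a bare methylene end with two hydrogens. The second molecule, `[N-:2]=[N+:1]=[O:6]`, is a chain of three atoms, N2, N1 and O6, with a formal negative charge on N2 and a formal positive charge on N1. The product as drawn is `COC(=O)[C@:5]1(NC(C)=O)[O:6][N:1]=[N:2][CH2:8]1`.

As drawn, from left to right, this step is a 1,3-dipolar cycloaddition of nitrous oxide to an alkene.

The chain bonds to the alkene through both of its end atoms. O6-C5 is a new bond between the chain's oxygen and the carbon bearing the ester, and N2-C8 is a new bond between the chain's end nitrogen and the methylene carbon. O6-N1 drops to a single bond, and C5-C8 drops to a single bond. No atom leaves its partner. The atoms C5, O6, N1, N2 and C8 make up a five-membered ring, in which N1 and N2 are joined by a double bond, and the product carries no formal charges. C5 now has four different partners, the ester carbon, the amide nitrogen, O6 and C8, and the drawing gives one of its two mirror forms.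

Electronic energies in the gas phase are used throughout; reaction energies are differences between the separate, relaxed molecules of the two sides; both levels are run on one set of geometries, from B3LYP-D3(BJ)/def2-SVP. The reaction energy of this step is -2.1 kcal/mol at B3LYP-D3(BJ)/def2-SVP, 1.6 kcal/mol at B3LYP-D3(BJ)/def2-TZVP, a shift of +3.7 kcal/mol; the two levels give the reaction energy opposite signs. Over 152 counted steps of this class, the median shift is +4.0 kcal/mol, with eight of ten between +3.4 kcal/mol and +4.7 kcal/mol; this step is among those counted and lies inside that span. On a further step of the class, add 4.0 kcal/mol to the value at B3LYP-D3(BJ)/def2-SVP, and the result estimates that step's reaction energy at B3LYP-D3(BJ)/def2-TZVP; 0.7 kcal/mol is the margin, that span's farthest reach from its median; the margin is on the shift between the two levels alone, not on how accurate either level is. For this step the rule yields -2.1 kcal/mol plus 4.0 kcal/mol, that is 1.9 kcal/mol, against 1.6 kcal/mol at B3LYP-D3(BJ)/def2-TZVP; the two values lie 0.3 kcal/mol apart, inside the margin. On the same geometries the more reliable ωB97M-V/def2-TZVP gives this step a reaction energy of -8.6 kcal/mol. In electronic energy the step is therefore downhill, not uphill.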